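`FC(F)(F)[C:8]#[N+:9][O-:2].C[C:4](C)=[N:6]CC#N>>C[C:4]1(C)[O:2][N:9]=[C:8](C(F)(F)F)[N:6]1CC#N`

`C=C[C:8]#[N+:9][O-:2].C[C:4](C)=[N:6]CC#N>>C=C[C:8]1=[N:9][O:2][C:4](C)(C)[N:6]1CC#N`

Read from left to right, both reactions drawn here are of one class: each is a 1,3-dipolar cycloaddition of a nitrile oxide to an imine.

A single group distinguishes the two structures: C8 bears a trifluoromethyl group in the trifluoromethyl member and a vinyl group in the vinyl member. Everything else in the drawings is common to both. In the nitrile oxide, C8 is triple-bonded to N9, and N9, with a formal positive charge, is singly bonded to O2, which has a formal negative charge. The imine, identical in the two members, has a double bond between C4 and N6; C4 carries two methyl groups, and N6 carries a cyanomethyl group, whose cyano end takes no part in the bonds drawn as changing. Two bonds form in each member: C8-N6 and O2-C4. N6-C4 drops to a single bond, and C8-N9 is drawn as a double bond in the product. No connection between atoms is lost. The changed group stands directly on C8, an atom that gains a bond. Each product is a neutral five-membered ring, closed through C4, O2, N9, C8 and N6, that holds all the substituents of its two reactants.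

Either member's barrier starts from the separated molecules; the numbers compared are electronic energies at B3LYP-D3(BJ)/def2-SVP; at 1.0 kcal/mol or less a gap counts as too close to call; both media are asked on one set of geometries, optimised in the gas phase. The barriers in the gas phase are 2.2 kcal/mol for the trifluoromethyl member and 4.2 kcal/mol for the vinyl member: the trifluoromethyl member has the lower one, by 2.0 kcal/mol. In a conductor-like polarizable continuum model of toluene, the trifluoromethyl member has a barrier of 2.2 kcal/mol and the vinyl member one of 5.2 kcal/mol; the gap is 3.0 kcal/mol, and the lower barrier is the trifluoromethyl member's. Between the gas phase and the conductor-like model of toluene the two barriers move by 0.0 kcal/mol (the trifluoromethyl member) and +1.0 kcal/mol (the vinyl member); with its sign, as the vinyl member's barrier less the trifluoromethyl member's, the gap reads +2.0 kcal/mol and then +3.0 kcal/mol: a move of 1.0 kcal/mol. Among 69 counted pairs that 60 reactions of the class form, 1.3 kcal/mol is the median size of a barrier's move and 0.2 kcal/mol that of a gap's; eight of ten gaps move by 0.9 kcal/mol or less; where the gap is called in the gas phase, in 58 pairs, the order holds in the conductor-like model of toluene in 54, turns in none and is too close to call in 4; the count holds this pair too. Where a further pair of the class comes in, what the gap is in the gas phase serves as the estimate in the conductor-like model of toluene, and 0.9 kcal/mol is what eight of ten keep within; a single barrier is another matter: its median move, 1.3 kcal/mol, is at least twice the gap's, 0.2 kcal/mol; how true the continuum model is lies outside these numbers. Here the gap moves by 1.0 kcal/mol and so lies beyond the 0.9 kcal/mol that eight of ten keep; the order of the two holds, with the trifluoromethyl member the lower in the gas phase as in the conductor-like model of toluene.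

How often such an estimate holds was counted on some computed cases of the class; for further cases it may hold less often.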